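`N#CCC1(CC#N)CC(=[S:2])C1.C[C:9](=[O:6])[O:8][OH:1]`

Start with the sulfur. S2 is double-bonded to a carbon of a four-membered ring, that carbon has a ring methylene on each side, and the ring carbon across from it carries two cyanomethyl groups. On the other molecule, O1 carries H1 and is joined to O8. O8 sits on C9, which also holds the carbonyl oxygen O6 and a methyl group.

The whole step as drawn: `N#CCC1(CC#N)CC(=[S:2])C1.C[C:9](=[O:6])[O:8][OH:1]>>N#CCC1(CC#N)CC(=[S:2]=[O:1])C1.C[C:9]([OH:6])=[O:8]`

Reading the two sides against each other: S2-O1 forms and O1-O8 breaks, so O1 ends up on sulfur. O1-H1 breaks and H1-O6 forms, so the hydrogen ends up on O6. At C9, O8-C9 rises to a double bond and C9-O6 drops to a single bond.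

The step drawn here, read from left to right, is an oxidation of a thiocarbonyl compound at sulfur to a sulfine (a thiocarbonyl oxide) by a peracid.

The saddle point and the minima on both sides were optimised at B3LYP-D3(BJ)/def2-SVP in the gas phase, and every other level here is a single point on those structures. Two things are open. How high is the barrier at each level? And what reaction energy does each level give?

Unless the sentence names something else, read every energy as electronic energy at B3LYP-D3(BJ)/def2-SVP in the gas phase and every barrier as measured from the separated molecules.

Shifts come ahead of the barriers themselves, with the levels taken in order of name. The basis set changes in the opening entry, B3LYP-D3(BJ)/def2-TZVP. With B3LYP-D3(BJ)/def2-SVP as the reference, B3LYP-D3(BJ)/def2-TZVP//B3LYP-D3(BJ)/def2-SVP moves the barrier, counted from the separated molecules, by no more than 0.5 kcal/mol, in electronic energy in the gas phase: the two values count as about the same. Now a change of method, with two basis sets in turn. With B3LYP-D3(BJ)/def2-SVP as the reference, M06-2X/6-31G(d)//B3LYP-D3(BJ)/def2-SVP gives a barrier, counted from the separated molecules, that is 14.4 kcal/mol higher, in electronic energy in the gas phase. With B3LYP-D3(BJ)/def2-SVP as the reference, M06-2X/def2-TZVP//B3LYP-D3(BJ)/def2-SVP gives a barrier, counted from the separated molecules, that is 13.8 kcal/mol higher, in electronic energy in the gas phase. The closing entry brings a third method name, on the basis set of the geometry's own level. With B3LYP-D3(BJ)/def2-SVP as the reference, ωB97X-D/def2-SVP//B3LYP-D3(BJ)/def2-SVP gives a barrier, counted from the separated molecules, that is 11.0 kcal/mol higher, in electronic energy in the gas phase.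

Now the barriers, in that same order of levels. Level after level on the same structures (the saddle point and the minima on both sides, from B3LYP-D3(BJ)/def2-SVP), the barrier in electronic energy above the separated molecules in the gas phase reads 7.6 kcal/mol at B3LYP-D3(BJ)/def2-SVP, 7.1 kcal/mol at B3LYP-D3(BJ)/def2-TZVP, 22.0 kcal/mol at M06-2X/6-31G(d), 21.4 kcal/mol at M06-2X/def2-TZVP and 18.6 kcal/mol at ωB97X-D/def2-SVP.

Then the two sides of the step, each as separate molecules, with the levels in the same order. The calculation gives a -34.0 kcal/mol reaction energy at B3LYP-D3(BJ)/def2-SVP in the gas phase, in electronic energy, between the separate, relaxed molecules of the two sides. Next stands a -47.6 kcal/mol reaction energy at B3LYP-D3(BJ)/def2-TZVP//B3LYP-D3(BJ)/def2-SVP in the gas phase, in electronic energy, between the separate, relaxed molecules of the two sides. The change of method brings a -31.5 kcal/mol reaction energy at M06-2X/6-31G(d)//B3LYP-D3(BJ)/def2-SVP in the gas phase, in electronic energy, between the separate, relaxed molecules of the two sides, and then a -46.0 kcal/mol reaction energy at M06-2X/def2-TZVP//B3LYP-D3(BJ)/def2-SVP in the gas phase, in electronic energy, between the separate, relaxed molecules of the two sides. The row closes with a -34.1 kcal/mol reaction energy at ωB97X-D/def2-SVP//B3LYP-D3(BJ)/def2-SVP in the gas phase, in electronic energy, between the separate, relaxed molecules of the two sides. Outside that comparison, ωB97M-V/def2-TZVP, which benchmarks usually find more accurate, gives this step a barrier of 18.4 kcal/mol and a reaction energy of -46.0 kcal/mol on the same geometries.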